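The forecaster thought first of a methyl group handed from one oxygen to a neighbouring one. It reasoned that a methyl carbon would be a poor migrating group, and it argued that such a carbon would have nothing with which to bridge two oxygens in a four-centre arrangement. The forecaster expected the three-membered ring of the product to cost a good deal of energy, and it reasoned that a strong carbonyl double bond would be given up to make that ring. From both points the forecaster concluded that the barrier should be high. The forecaster also reasoned that the product should lie above the reactant, so it expected a late transition state. It pictured the methyl-to-peroxide bond as largely broken there, and it expected the new ring bond to the carbonyl carbon to be far along.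

Now my own reading of the drawings. The reactant is `CC(C)(C)[C:3](O[O:9][CH3:2])=[O:5]` and the product is `CC(C)(C)[C:3]1([O:5][CH3:2])O[O:9]1`. In the reactant C2 is the methyl carbon on the peroxide oxygen O9, and C3 is the carbonyl carbon that carries the tert-butyl group and the double bond to O5. In the product C2 sits on O5, and O9 is bonded to C3, so a ring of three atoms closes: C3, O9 and the other peroxide oxygen. The bookkeeping is short. C3-O9 forms. C2-O5 forms. C2-O9 breaks. C3-O5 drops to a single bond. The four reacting atoms C2, O9, C3 and O5 make up a ring of four atoms at the saddle point.

Geometry comes next. The calculation gives lengths of 1.51 Å for C3-O9 and 2.17 Å for C2-O5 and 2.10 Å for C2-O9 at the transition state. For the bond orders a note on definitions: charges are IAO charges and bond orders are Wiberg bond orders in the IAO basis, at B3LYP-D3(BJ)/def2-SVP on the data set's geometries. The calculation then finds C3-O9 with a bond order of 0.68 at the transition state and C2-O9 with a bond order of 0.38. The second new bond appears as C2-O5 with a bond order of 0.39, and the old carbonyl bond as C3-O5 with a bond order of 1.38. On how far each has come: C3-O9 stands at 76% of its change in bond order, and C2-O9 stands at 61% of its change in bond order. For the methyl-to-carbonyl-oxygen bond, C2-O5 stands at 41% of its change in bond order. As an average, the three forming and breaking bonds have made 59% of their change in bond order on average.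

Now the energies, with the convention noted for later use: the level is B3LYP-D3/TZVP in the gas phase and the energies are given in electronic energy, unless something else is named; a barrier is counted from the reactant as the data set optimised it on its own. The RGD1 data set reports no path followed from this saddle point at a DFT level; it assigned the saddle point to this reaction with a trained classifier; the energies, at B3LYP-D3/TZVP, are the set's own, and the bond orders and charges are ours, at B3LYP-D3(BJ)/def2-SVP on the set's geometries. The calculation gives a barrier in electronic energy at B3LYP-D3/TZVP in the gas phase (above the reactant as the data set optimised it on its own) that comes to 85.0 kcal/mol. Between the two sides it gives a 20.7 kcal/mol reaction energy in electronic energy at B3LYP-D3/TZVP in the gas phase (between the molecules of the two sides, each as the data set optimised it on its own). For the way back it gives a 64.3 kcal/mol reverse barrier in electronic energy at B3LYP-D3/TZVP in the gas phase (above the product as the data set optimised it on its own).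

The verdicts, item by item. On the barrier: the blind forecast of 52.0 kcal/mol for the barrier in electronic energy at B3LYP-D3/TZVP in the gas phase (above the reactant as the data set optimised it on its own) was 33.0 kcal/mol too low. On the ring-closing bond: the blind forecast of 1.75 Å for C3-O9 at the transition state was 0.24 Å too long. On the breaking bond: the forecast of 2.00 Å for C2-O9 was 0.10 Å too short, which counts as a hit. On the position of the saddle point: the blind forecast that the transition state would be late does not hold: the saddle point is central.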